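`COC(=O)c1ccc([C-:6]([CH:1]=[CH2:8])[N+:7]#[C:2]C)cc1`

Take the bonds C2-C8, C1-C8, C6-C1 and C2-N7 in this reaction, and ask which has to be made and which has to be broken: `COC(=O)c1ccc([C-:6]([CH:1]=[CH2:8])[N+:7]#[C:2]C)cc1>>COC(=O)c1ccc([C:6]2=[CH:1][CH2:8][C:2](C)=[N:7]2)cc1`. As drawn, from left to right, this step is a 1,5-electrocyclisation of a C-vinyl nitrile ylide.

What are you looking at on the left? C6 carries the formal negative charge and has three partners: a benzene ring, the vinyl carbon C1, and N7. The benzene ring bears a methyl ester group para to C6. N7 carries the formal positive charge and is joined by a triple bond to C2, and C2 bears a methyl group. On the other side of C6, C1 holds one hydrogen and is doubly bonded to C8, a methylene end. So you have an open chain of five atoms, C2, N7, C6, C1 and C8, with C6 in the middle.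

What has to happen to it? C2-C8 forms, and this new bond joins the two ends of that chain. How many bonds break? None of them breaks outright; three change their drawn order. C6-C1 rises to a double bond, C1-C8 drops to a single bond, and C2-N7, drawn as a triple bond on the left, is a double bond on the right. C6-N7 is drawn as a single bond on both sides. No hydrogen moves: C1 keeps one and C8 keeps two.

What is new on the right? A five-membered ring of four carbons and one nitrogen, neutral as drawn, with the ester-bearing benzene ring on C6 and the methyl group on C2.

On geometries from B3LYP-D3(BJ)/def2-SVP throughout: electronic energies in the gas phase, with barriers from the reactant at its lowest located minimum. 12.4 kcal/mol at B3LYP/def2-SVP, 11.6 kcal/mol at B3LYP-D3(BJ)/def2-SVP: this step's barrier moves by -0.8 kcal/mol between the two. Of its class 39 steps are computed alike: for them that move has a median of -0.8 kcal/mol, and eight of ten lie between -1.5 kcal/mol and -0.2 kcal/mol: this step lies inside that span. For a next step of this class computed alike: add the class's median to the barrier at B3LYP/def2-SVP and allow for 0.7 kcal/mol: in eight of ten or more of these steps the sum lay that near the barrier at B3LYP-D3(BJ)/def2-SVP. For this step the sum is 11.6 kcal/mol and the barrier at B3LYP-D3(BJ)/def2-SVP 11.6 kcal/mol: 0.0 kcal/mol apart, within the allowance; without the median added the miss is 0.8 kcal/mol; this step is one of the 39 steps counted.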